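`CC(=O)[C@@H:1]([O:5][C:7](C)=[O:8])[CH2:9]c1ccccc1`

On C1 sit three groups beside its one hydrogen: an acetyl group, the ester oxygen O5 and the methylene carbon C9. C9 carries a phenyl group and two hydrogens, one of them named H9. O5 leads to C7, the carbonyl carbon of an acetate, which holds a methyl group and the double-bonded oxygen O8. Read across, the step is `CC(=O)[C@@H:1]([O:5][C:7](C)=[O:8])[CH2:9]c1ccccc1>>C[C:7]([OH:8])=[O:5].CC(=O)/[CH:1]=[CH:9]/c1ccccc1`. As drawn, from left to right, this step is an ester pyrolysis (syn elimination of an acid from a carboxylic or carbonic ester).

The starting material `C[C:7](=[O:8])[O:5][C@@H:1]([CH2:9]c1ccccc1)C(C)=O` is a ketone and an acetate ester in one molecule, with the ester oxygen on the carbon next to the ketone carbonyl and a benzyl arm on that same carbon. C1 is a stereocentre as drawn. Two molecules come out of the step: acetic acid, `C[C:7](=[O:5])[OH:8]`, and the enone `CC(=O)/[CH:1]=[CH:9]/c1ccccc1`. The H9-C9 bond breaks and the H9-O8 bond forms, which carries H9 from carbon to the carbonyl oxygen of the acetate. The C1-O5 bond breaks, which frees the acetate from the carbon skeleton. At the saddle point, H9, C9, C1, O5, C7 and O8 make up a ring of six atoms, and the ketone carbonyl group is s-cis to the forming C9-C1 double bond. In the acid, O8 bears the former H9 and C7-O8 drops to a single bond, and O5-C7 rises to a double bond: the oxygen that was the ester link is now the carbonyl oxygen. In the enone, C9-C1 rises to a double bond, drawn trans; C1 now bears the acetyl group and one hydrogen, C9 the phenyl group and one hydrogen. The stereocentre at C1 is gone.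

Gas phase, electronic energies, barriers from the reactant at its lowest located minimum; the geometries come from B3LYP-D3(BJ)/def2-SVP. This step's barrier is 45.2 kcal/mol at B3LYP-D3(BJ)/def2-SVP and 44.6 kcal/mol at B3LYP-D3(BJ)/def2-TZVP: it moves by -0.6 kcal/mol. Over 202 steps of the class, computed alike, that change has a median of -1.0 kcal/mol; its middle eight tenths run from -1.7 kcal/mol to +0.1 kcal/mol: this step lies inside that span. A next step of this class computed alike: its barrier at B3LYP-D3(BJ)/def2-SVP plus the class's median, give or take 1.1 kcal/mol, is what to expect at B3LYP-D3(BJ)/def2-TZVP: it held in eight of ten or more of these steps. On this step itself 45.2 kcal/mol with the median added gives 44.2 kcal/mol, 0.4 kcal/mol from the 44.6 kcal/mol at B3LYP-D3(BJ)/def2-TZVP: within that allowance; with nothing added the two barriers lie 0.6 kcal/mol apart; this step is itself among the 202 steps counted.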